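The step is drawn as `c1(-c2ccccc2)n2c(n[n:5]cc2c(n1)C)O.[CH2:3]([Br:7])C=C>>n1c(O)n2c(c(nc2-c2ccccc2)C)c[n+:5]1[CH2:3]C=C.[Br-:7]`. C3 is a methylene carbon bonded to Br7 and to the carbon-carbon double bond of the allyl group. N5 is a ring nitrogen with two ring neighbours: a second ring nitrogen, which is joined to the carbon bearing the hydroxyl group, and a ring carbon that carries a hydrogen. The methyl and phenyl groups stand on the other, five-membered ring. Between the two sides of the reaction, N5-C3 forms and C3-Br7 breaks. The product carries a formal positive charge on N5, beside a bromide ion.

As drawn, the step is a displacement of halide from an alkyl halide by a pyridine-type ring nitrogen.

How high is the saddle point of this step? To put a number on it, note that numbers mean gas-phase electronic energy, counted from the separate molecules, except where stated. The energies and structures are those of OrbMol v2, a neural network potential. The calculation gives the step a barrier of 26.4 kcal/mol, in electronic energy, above the separated molecules. The barrier is that of one starting conformer.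

What becomes of that number when the kind of energy changes? In the treatment of low modes after Grimme, the entropy of each vibration lies between that of a harmonic oscillator and that of a free rotor, and the softer the vibration, the closer it comes to the rotor, while zero-point energy and enthalpy stay harmonic. The barrier counted from the separated molecules climbs by 13.3 kcal/mol once free energy (298 K, 1 atm, low modes after Grimme) is used instead of electronic energy. The same saddle point then stands at a barrier of 39.7 kcal/mol, in free energy, above the separate molecules.

From where is the barrier counted? Two partners offer two zeros: the isolated molecules, used so far, and the minimum that the two form as a pair. For the pair, the computed saddle point has a barrier of 33.0 kcal/mol, in electronic energy, above the partners' complex. Put as a gap between the two zeros, the electronic barrier is 6.6 kcal/mol higher from the partners' complex than from the isolated molecules. The free-energy counterpart is a barrier of 33.4 kcal/mol, in free energy, above the complex of both partners. The potential imitates ωB97M-V/def2-TZVPD.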